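In `CC[C:1]1=[CH:8][CH2:2][S:7](=O)(=O)[C:6]1(C)C>>CC[C:1]([CH:8]=[CH2:2])=[C:6](C)C.O=[S:7]=O` the drawing alone settles several things. S7 carries two oxygens and sits in a five-membered ring between two carbons that differ: C2 is a methylene, and C6 carries two methyl groups. Next to C6 stands C1 with the ethyl group, and C8, with one hydrogen, links C1 to C2. Two bonds break, C2-S7 and C6-S7. On the carbon side, C2-C8 rises to a double bond, C1-C6 rises to a double bond, and C8-C1 drops to a single bond. The step drawn here, read from left to right, is a cheletropic loss of sulfur dioxide from a 3-sulfolene to a diene.

The drawing says which bonds change and stops there. What it leaves open is a number, and a sceptic asks first what that number is a number of. How high is the saddle point between these structures? Measured in which kind of energy, and from which zero? When the kind of energy changes, how far does the barrier move? A convention has to be fixed before any answer. Here the level is ωB97M-V/def2-TZVP//B3LYP-D3(BJ)/def2-SVP in the gas phase, energies are told in electronic energy and a barrier is measured from the reactant at its lowest located minimum, save where something else is named. The step faces a barrier of 38.1 kcal/mol in electronic energy above the reactant at its lowest located minimum at ωB97M-V/def2-TZVP//B3LYP-D3(BJ)/def2-SVP in the gas phase.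

What happens to that number once the vibrations are counted? With zero-point energy the saddle point carries a barrier of 36.1 kcal/mol in electronic energy with zero-point energy above the reactant at its lowest located minimum at ωB97M-V/def2-TZVP//B3LYP-D3(BJ)/def2-SVP in the gas phase. And once thermal terms enter? In enthalpy the step shows a barrier of 36.5 kcal/mol in enthalpy above the reactant at its lowest located minimum at ωB97M-V/def2-TZVP//B3LYP-D3(BJ)/def2-SVP in the gas phase.

The quantity tied to a rate comes next. It is the thermodynamic cost of carrying molecules up to the transition state at fixed temperature and pressure, and it enters the rate constant of the step. In free energy the calculation has a barrier of 35.5 kcal/mol in free energy (harmonic, 1 atm) above the reactant at its lowest located minimum at ωB97M-V/def2-TZVP//B3LYP-D3(BJ)/def2-SVP in the gas phase.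

A harmonic treatment is a choice, so it has to be tested. With low modes after Grimme the step carries a barrier of 35.5 kcal/mol in free energy (low modes after Grimme, 1 atm) above the reactant at its lowest located minimum at ωB97M-V/def2-TZVP//B3LYP-D3(BJ)/def2-SVP in the gas phase. One choice remains, the standard state. What happens on moving to the molar standard state? For the harmonic treatment the calculation has a barrier of 35.5 kcal/mol in free energy (harmonic, 1 M) above the reactant at its lowest located minimum at ωB97M-V/def2-TZVP//B3LYP-D3(BJ)/def2-SVP in the gas phase. With low modes after Grimme the saddle point carries a barrier of 35.5 kcal/mol in free energy (low modes after Grimme, 1 M) above the reactant at its lowest located minimum at ωB97M-V/def2-TZVP//B3LYP-D3(BJ)/def2-SVP in the gas phase.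

Where does the step lead once the saddle point is passed? The step has a reaction energy that comes to 15.7 kcal/mol in electronic energy between the minima at the two ends of the path at ωB97M-V/def2-TZVP//B3LYP-D3(BJ)/def2-SVP in the gas phase. The path shows a reaction energy that comes to 1.8 kcal/mol in electronic energy between the minima at the two ends of the path at B3LYP-D3(BJ)/def2-SVP in the gas phase.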